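A: Here is my step: `[C@H]12[C@@H]([C@@H](Oc3c(cccc3)N)[C@H](O2)[C@H]([CH2:7])n2c3c(c(ncn3)N)nc2)OC(O1)(C)C.N#C[CH:1]=[CH2:2]>>N#C[CH:1][CH2:2][CH2:7][C@@H]([C@@H]1[C@@H]([C@H]2OC(C)(O[C@H]2O1)C)Oc1c(cccc1)N)n1c2ncnc(c2nc1)N`. How far apart are C7 and C2 at the saddle point, and how high is the barrier?

B: Let us read the drawing carefully and keep the numbers for later. On the left stand two molecules, the substrate and the acrylonitrile. In the substrate, C7 is a methylene carbon with an unpaired electron. The carbon next to C7 bears a nitrogen of the fused heterocyclic base. In the acrylonitrile, C1 bears the cyano group, and C2 is the terminal methylene carbon of the double bond.

The change drawn is an addition of a carbon radical to an alkene that bears an acceptor group.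

Which carbon of the alkene does C7 meet? The drawing says C2, the one without the cyano group. One bond forms, C7-C2, and C2-C1 drops to a single bond. In the product, C1 bears the cyano group and the unpaired electron.

Now your first question, and a second one beside it: how far apart are the two carbons at the saddle point, and how long is the old double bond in that same picture? The calculation gives C7-C2 at 2.33 Å in the transition state, with C2-C1 measuring 1.35 Å at the transition state. Beside these stand C2-C1 at 1.33 Å at the path's start, then C7-C2 at 1.54 Å at the end of the path and C2-C1 at 1.49 Å at the path's end.

That leaves the energies: how high does the barrier lie, and where does the step finish?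

The neural network potential OrbMol v2 gave energies and structures. For the numbers here, barriers count from the complex of the two partners, as gas-phase free energy (1 atm, 298 K, Grimme's treatment of low modes). This addition has a barrier of 9.5 kcal/mol. Next comes a -22.1 kcal/mol reaction energy between the two end minima. One arrangement and conformer of the partners was followed, and a lower one may exist. The potential aims to copy ωB97M-V with def2-TZVPD.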